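Which bonds have to be made and which broken in `CC(=O)[CH:9]=[N+:6]=[N-:4].C[C:5]([N+](=O)[O-])=[CH2:7]>>CC(=O)[C@H:9]1[N:6]=[N:4][CH2:7][C@@:5]1(C)[N+](=O)[O-]`?

The step drawn here, read from left to right, is a 1,3-dipolar cycloaddition of a diazo compound to an alkene. Two bonds form, and the labels name both of them: C9-C5 forms between the diazo carbon and the alkene carbon that bears the substituents, and N4-C7 forms between the terminal nitrogen and the methylene end of the alkene. No pair of bonded atoms on the left comes apart, yet two double bonds are gone: C9-N6 drops to a single bond, and C5-C7 drops to a single bond. Now the molecules themselves. The left side holds two separate molecules. The diazo compound `CC(=O)[CH:9]=[N+:6]=[N-:4]` has one hydrogen and an acetyl group on C9, a formal positive charge on N6 in the middle of its chain, and a formal negative charge on N4 at the end of that chain. The nitroalkene `[CH2:7]=[C:5](C)[N+](=O)[O-]` has a methyl group and a nitro group on C5, and C7 is its methylene end. The right side holds one molecule, `CC(=O)[C@H:9]1[N:6]=[N:4][CH2:7][C@@:5]1(C)[N+](=O)[O-]`, with a ring of five atoms: C9, N6, N4, C7 and C5. The formal charges on N6 and N4 are gone. C9 and C5 are stereocentres in this product, each drawn with a definite configuration.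

Energies, geometries and harmonic frequencies alike come from B3LYP-D3(BJ)/def2-SVP, gas phase; the class is one in which two molecules become one; each reaction energy is the difference between the separate, relaxed molecules of the two sides: what the product side has, less what the reactant side has; 298.15 K, every species an ideal gas at 1 atm. A correction of +18.5 kcal/mol leads from this step's reaction energy of -25.4 kcal/mol in electronic energy to -6.9 kcal/mol in free energy. Two molecules end as one, so free motion has turned into vibration: the entropy term alone comes to +15.5 kcal/mol; the remaining +3.0 kcal/mol of the correction comes from zero-point energy and thermal enthalpy. Class aside, over 22,021 computed steps in which two molecules become one, none larger than 28 non-hydrogen atoms, the median of the corrections is +18.1 kcal/mol and four in five fall between +16.1 kcal/mol and +19.7 kcal/mol; without a class to go by, the estimate is the electronic reaction energy plus 18.1 kcal/mol, give or take 2.0 kcal/mol. The margin is too narrow for some kinds of joining, though, whose correction is only about 15 kcal/mol. Narrowed to this class (719 counted steps) the median correction is +18.4 kcal/mol and four in five fall between +17.2 kcal/mol and +19.5 kcal/mol; this step lies inside that range. The class's rule gives a further step's reaction energy in free energy as its electronic reaction energy plus 18.4 kcal/mol, give or take 1.2 kcal/mol, as far as that range reaches from the median; such a margin covers the correction alone and says nothing of how accurate either reaction energy is. Here the rule by the count of molecules yields -7.3 kcal/mol and the calculation -6.9 kcal/mol: a gap of 0.4 kcal/mol, inside that rule's margin of 2.0 kcal/mol. The class's rule on this step: -25.4 kcal/mol plus 18.4 kcal/mol gives -7.0 kcal/mol, 0.1 kcal/mol from the computed -6.9 kcal/mol, inside the class's margin of 1.2 kcal/mol; the nearer estimate is the class's.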